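What happens, bond by bond, when this sulfenic acid meets this alkyne?

Let us begin with the drawing: `C[C:2]#[CH:7].c1cc([S:4][OH:1])ccn1>>C/[CH:2]=[CH:7]/[S@:4](c1ccncc1)=[O:1]`. On the left stands the alkyne `[CH:7]#[C:2]C`. Its C2 carries a methyl group and is joined by a triple bond to C7, and C7 carries one hydrogen. Beside it stands `[OH:1][S:4]c1ccncc1`. There S4 is bonded to a pyridine ring, at the ring carbon opposite the nitrogen, and also to O1, and O1 holds H1.

On the right stands `C/[CH:2]=[CH:7]/[S@@:4](=[O:1])c1ccncc1`. Now C2 carries the methyl group and the former H1, C7 carries its own hydrogen and S4, and C2-C7 is drawn as a double bond. S4 holds O1 by a double bond and keeps the pyridine ring. So two bonds form, C2-H1 and C7-S4, and one breaks, O1-H1. The methyl group and the pyridine ring stand outside the list of bonds that form or break.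

The step drawn here, read from left to right, is a syn addition of a sulfenic acid to an alkyne over five centres, giving the vinyl sulfoxide.

Two conventions come next. Here the level is B3LYP-D3(BJ)/def2-SVP in the gas phase, energies are told in electronic energy and a barrier is measured from the complex of the two partners, save where something else is named. By bond order is meant the Wiberg bond order in the IAO basis, by charge the IAO charge.

Now walk along the path from the reactant end, with your eye on C2-H1, C7-S4 and O1-H1. The point at 4% of the stretch of the path in which the bonds change has an electronic energy at B3LYP-D3(BJ)/def2-SVP in the gas phase of 9.4 kcal/mol above the complex of the two partners, with 1.90 Å for C2-H1 (bond order 0.07), 2.69 Å for C7-S4 (0.08), 0.99 Å for O1-H1 (0.78).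

Where does the transition state lie? The transition state comes at 40% of the stretch of the path in which the bonds change.

Look again at H1 with its neighbours O1 and C2, and at the pair C7 and S4. The point at 40% of the stretch of the path in which the bonds change has an electronic energy at B3LYP-D3(BJ)/def2-SVP in the gas phase of 20.8 kcal/mol above the complex of the two partners, with 1.40 Å for C2-H1 (bond order 0.39), 2.38 Å for C7-S4 (0.37), 1.21 Å for O1-H1 (0.48).

How high is that climb? The climb comes out as a barrier of 20.8 kcal/mol at B3LYP-D3(BJ)/def2-SVP in the gas phase, in electronic energy, above the complex of the two partners. Beside it stands a barrier of 24.3 kcal/mol at ωB97M-V/def2-TZVP//B3LYP-D3(BJ)/def2-SVP in the gas phase, in electronic energy, above the complex of the two partners.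

How far have the three bonds come at the transition state? The three forming and breaking bonds have made 42% of their change in bond order at the transition state, on average: by that measure (under 40% early, over 60% late) it is central; where it lies on the way, in per cent of the stretch, is another measure.

Do O1-H1 and C2-H1 change together or one after the other? Along the path O1-H1 and C2-H1 change together.

And how do those two stand against each other at the transition state? At the transition state, O1-H1 and C2-H1 are about equally far along.

Where does each of the three bonds pass the midpoint of its change? C2-H1 reaches half of its change at 42% of the stretch of the path in which the bonds change; C7-S4 reaches half of its change at 43% of that stretch; O1-H1 reaches half of its change at 42% of that stretch.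

The path goes on beyond the point at 40% of the stretch of the path in which the bonds change: the energy there is still 33.8 kcal/mol above the minimum at the product end of the path. The calculation gives a -13.0 kcal/mol reaction energy at B3LYP-D3(BJ)/def2-SVP in the gas phase, in electronic energy, between the minima at the two ends of the path.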